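In the step `Fc1c(F)c(F)c(-c2cc[n:9]cc2)c(F)c1F.[CH2:2]1[O:5][O:7]1>>Fc1c(F)c(F)c(-c2cc[n+:9]([O-:5])cc2)c(F)c1F.[CH2:2]=[O:7]`, the pyridine nitrogen N9 bears no substituent and a pentafluorophenyl group stands on the ring carbon opposite it. The peroxide oxygens O5 and O7 share a three-membered ring with C2, which carries two hydrogens. The step drawn here, read from left to right, is an oxidation of a pyridine at nitrogen to its N-oxide by a dioxirane. As drawn, N9-O5 forms, O5-O7 breaks and O5-C2 breaks. O7 stays on C2, and O7-C2 rises to a double bond in formaldehyde.

How high should the barrier be? The forecaster reasoned that N9 would attack O5 as a nucleophile along the axis of the O5-O7 bond. The forecaster argued that hydrogens alone on C2 would make the dioxirane an eager oxygen donor. The forecaster thought that the pentafluorophenyl group would draw electron density from N9, and it reasoned that this would raise the barrier somewhat against a plain pyridine. The forecaster judged such transfers to a pyridine-type nitrogen to be fast in general.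

For the barrier itself, the level is ωB97M-V/def2-TZVP//B3LYP-D3(BJ)/def2-SVP in the gas phase, the energies are given in electronic energy and a barrier is counted from the separated molecules, unless something else is named. The calculation gives a barrier that comes to 22.2 kcal/mol above the separated molecules, in electronic energy at ωB97M-V/def2-TZVP//B3LYP-D3(BJ)/def2-SVP in the gas phase. The blind forecast of 15.0 kcal/mol for the barrier in electronic energy above the separated molecules at ωB97M-V/def2-TZVP//B3LYP-D3(BJ)/def2-SVP in the gas phase lies 7.2 kcal/mol under the calculated value.

That value is bare electronic energy, and other kinds of energy can be quoted for the same saddle point. Zero-point energy enters next, with a barrier that comes to 22.1 kcal/mol above the separated molecules, in electronic energy with zero-point energy at ωB97M-V/def2-TZVP//B3LYP-D3(BJ)/def2-SVP in the gas phase. The enthalpy of activation is the heat taken up at constant pressure in passing from the reactants to the transition state. This step has a barrier that comes to 22.1 kcal/mol above the separated molecules, in enthalpy at ωB97M-V/def2-TZVP//B3LYP-D3(BJ)/def2-SVP in the gas phase. The free energy brings a barrier that comes to 32.1 kcal/mol above the separated molecules, in free energy (harmonic, 1 atm) at ωB97M-V/def2-TZVP//B3LYP-D3(BJ)/def2-SVP in the gas phase. The treatment of the low modes then gives a barrier that comes to 33.3 kcal/mol above the separated molecules, in free energy (low modes after Grimme, 1 atm) at ωB97M-V/def2-TZVP//B3LYP-D3(BJ)/def2-SVP in the gas phase. A change of standard state yields a barrier that comes to 30.2 kcal/mol above the separated molecules, in free energy (harmonic, 1 M) at ωB97M-V/def2-TZVP//B3LYP-D3(BJ)/def2-SVP in the gas phase. With both treatments applied, the step shows a barrier that comes to 31.4 kcal/mol above the separated molecules, in free energy (low modes after Grimme, 1 M) at ωB97M-V/def2-TZVP//B3LYP-D3(BJ)/def2-SVP in the gas phase.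

All of these barriers are counted from the separated molecules. The other zero is the complex of the two partners, the minimum at the reactant end of the path. Counting from it, the saddle point stands at a barrier that comes to 26.5 kcal/mol above the complex of the two partners, in electronic energy at ωB97M-V/def2-TZVP//B3LYP-D3(BJ)/def2-SVP in the gas phase. The enthalpy from the same zero comes out as a barrier that comes to 25.0 kcal/mol above the complex of the two partners, in enthalpy at ωB97M-V/def2-TZVP//B3LYP-D3(BJ)/def2-SVP in the gas phase. The free energy from the complex gives a barrier that comes to 27.8 kcal/mol above the complex of the two partners, in free energy (harmonic, 1 atm) at ωB97M-V/def2-TZVP//B3LYP-D3(BJ)/def2-SVP in the gas phase.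

Where does the step lead? The forecaster argued that a strong carbonyl double bond in place of a weak oxygen-oxygen bond should give a large driving force. It thought that the nitrogen-oxygen bond of the N-oxide would add to that. It reasoned that the electron-poor pyridine would trim the total.

The path closes with a reaction energy of -28.8 kcal/mol between the minima at the two ends of the path, in electronic energy at ωB97M-V/def2-TZVP//B3LYP-D3(BJ)/def2-SVP in the gas phase. The geometry level shows a reaction energy of -36.8 kcal/mol between the minima at the two ends of the path, in electronic energy at B3LYP-D3(BJ)/def2-SVP in the gas phase. The step has a reaction energy of -27.4 kcal/mol between the separate, relaxed molecules of the two sides, in electronic energy at ωB97M-V/def2-TZVP//B3LYP-D3(BJ)/def2-SVP in the gas phase. The blind forecast of -58.0 kcal/mol for the reaction energy in electronic energy between the separate, relaxed molecules of the two sides at ωB97M-V/def2-TZVP//B3LYP-D3(BJ)/def2-SVP in the gas phase lies 30.6 kcal/mol under the calculated value.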